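Look at what sits on the reacting atoms before you think about anything else. In `CC[C:9](=[N+:2]=[N-:1])C(=O)OC` the diazo carbon C9 carries an ethyl group and an ester group, and the terminal nitrogen N1 carries no substituent. In `[CH:8]#[C:4]C(F)(F)F` the two alkyne carbons differ too: C4 bears the trifluoromethyl group, and C8 bears a hydrogen. What must happen between these two molecules? C9 and N1 each need a new bond to an alkyne carbon, and a ring of five atoms closes.

Which carbon goes to which? That is the fork. On the path named substituted carbon at nitrogen, C9-C8 forms and N1-C4 forms, and the trifluoromethyl group ends up on the ring carbon bonded to N1: `CC[C@@:9]1(C(=O)OC)[CH:8]=[C:4](C(F)(F)F)[N:1]=[N:2]1`. On the path named substituted carbon at carbon, C9-C4 forms and N1-C8 forms, and the trifluoromethyl group ends up on the ring carbon bonded to C9: `CC[C@:9]1(C(=O)OC)[N:2]=[N:1][CH:8]=[C:4]1C(F)(F)F`. On both paths C9-N2 drops to a single bond and C4-C8 drops to a double bond.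

What would you guess with only these drawings in hand? The forecaster reasoned that C9 would act as the nucleophilic end of the diazo compound. It thought that the alkyne would take that attack at C8 because C8 would be the carbon remote from the trifluoromethyl group. The forecaster argued as well that joining C9 to C4 would press the ethyl, ester and trifluoromethyl groups into close contact. It reasoned that placing the trifluoromethyl group beside the small nitrogen N1 would relieve that contact. The forecaster expected that the substituted carbon at nitrogen path would have the lower barrier.

Time for the energies. Barriers are counted from the separated molecules; unless something else is named they are given in electronic energy, in the gas phase, at ωB97M-V/def2-TZVP//B3LYP-D3(BJ)/def2-SVP. The blind forecast that the substituted carbon at nitrogen path would have the lower barrier does not hold: the barrier in electronic energy above the separated molecules at ωB97M-V/def2-TZVP//B3LYP-D3(BJ)/def2-SVP in the gas phase on the substituted carbon at nitrogen path, 12.5 kcal/mol, and that on the substituted carbon at carbon path, 13.3 kcal/mol, are about the same.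

Now look inside each saddle point. On both paths the reacting atoms form a ring of five atoms at the transition state, and the ester carbonyl group is s-trans to the C9-N2 bond. Bond orders are Wiberg bond orders in the IAO basis, at B3LYP-D3(BJ)/def2-SVP. Take the approach of C9 to C8: the optimised structure has C9-C8 at 2.20 Å and N1-C4 at 2.29 Å at the transition state of the substituted carbon at nitrogen path. The two forming bonds have made 27% of their change in bond order on average. The rival saddle point has C9-C4 at 2.29 Å and N1-C8 at 2.21 Å at the transition state of the substituted carbon at carbon path. The two forming bonds have made 27% of their change in bond order on average.

Where does that leave the two barriers? The barrier in electronic energy above the separated molecules at ωB97M-V/def2-TZVP//B3LYP-D3(BJ)/def2-SVP in the gas phase of the substituted carbon at carbon path and that of the substituted carbon at nitrogen path lie 0.8 kcal/mol apart, which counts as about the same. In the calculation, the substituted carbon at nitrogen path and the substituted carbon at carbon path lie too close to name a winner.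

How evenly are the two new bonds made on each path? The synchronicity at the transition state of the substituted carbon at nitrogen path, 0.85, is smaller than that at the transition state of the substituted carbon at carbon path, 0.97, and at the transition state of the substituted carbon at carbon path, C9-C4 and N1-C8 are about equally far along. And where on the path does each saddle point lie? The transition state is early in both paths.

Now the two ring products. The reaction energy in electronic energy between the separate, relaxed molecules of the two sides at ωB97M-V/def2-TZVP//B3LYP-D3(BJ)/def2-SVP in the gas phase on the substituted carbon at nitrogen path, -52.8 kcal/mol, and that on the substituted carbon at carbon path, -53.1 kcal/mol, are about the same.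

One last look, this time at the energies from the method used for the geometries. The barrier in electronic energy above the separated molecules at B3LYP-D3(BJ)/def2-SVP in the gas phase on the substituted carbon at nitrogen path, 9.4 kcal/mol, and that on the substituted carbon at carbon path, 8.5 kcal/mol, are about the same.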